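Question: for the addition of the azide `N#CC[N:6]=[N+:5]=[N-:3]` to the enamide `[CH2:1]=[CH:7]NC(C)=O`, describe which bonds change, follow the reaction along its path, and state where the transition state lies and how high the barrier is.

Answer. The bonds change within a ring of five atoms: C1, N3, N5, N6 and C7. Three of them, N3, N5 and N6, are the chain of nitrogen atoms of the azide, written with labels as `N#CC[N:6]=[N+:5]=[N-:3]`. N6 carries the cyanomethyl group, N5 bears the formal positive charge and the terminal N3 the formal negative charge. The other two, C7 and C1, are the carbon atoms of the double bond in `CC(=O)N[CH:7]=[CH2:1]`. C7 holds the nitrogen of the acetamide group, and C1 is the methylene end.

The product is `CC(=O)N[C@H:7]1[N:6](CC#N)[N:5]=[N:3][CH2:1]1`. Reading it against the reactants, N6-C7 forms and N3-C1 forms, so the substituted nitrogen is joined to the substituted carbon and the terminal nitrogen to the methylene end. C7-C1 drops to a single bond. N6-N5 drops to a single bond as well. N5 and N3 remain joined by a double bond in the drawing, and the formal charges are gone. The acetamide group and the cyanomethyl group end up on neighbouring atoms of the product ring.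

Several things are open. How many stages does the path have? Where on it does the transition state lie? How high is the barrier? At which point does each of the two new bonds reach the middle of its change?

Two conventions come in ahead of the numbers. On the energies, barriers are counted from the complex of the two partners; unless something else is named they are given in electronic energy, in the gas phase, at B3LYP-D3(BJ)/def2-SVP. On the electronic quantities, the charges are IAO charges and the bond orders are of Wiberg's kind, in the IAO basis.

As to the shape of the path, the path has a single stage.

Start at the reactant end and look at the two gaps that have to close, from N6 to C7 and from N3 to C1. In the calculation, 2% into the stretch of the path in which the bonds change, the electronic energy at B3LYP-D3(BJ)/def2-SVP in the gas phase stands at 8.2 kcal/mol above the complex of the two partners; N6-C7 is 2.58 Å long (bond order 0.05), N3-C1 is 2.58 Å long (0.06).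

Next, look for the top of the energy profile. Along the computed path, the transition state lies at 41% of the stretch of the path in which the bonds change, and judged by how far the bond changes have come, the transition state is early. The climb to that point is a barrier in electronic energy above the complex of the two partners at B3LYP-D3(BJ)/def2-SVP in the gas phase that comes to 16.7 kcal/mol. A single-point energy on the same geometries yields a barrier in electronic energy above the complex of the two partners at ωB97M-V/def2-TZVP//B3LYP-D3(BJ)/def2-SVP in the gas phase that comes to 21.4 kcal/mol.

Beyond the top, each new bond can be asked for the middle of its change. For the bond at the methylene end, N3-C1 reaches half of its change at 47% of the stretch of the path in which the bonds change. For the bond between the two substituted atoms, N6-C7 reaches half of its change at 62% of that stretch.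

What remains is the product end, where the same two distances and the energy are to be read again. There the calculation finds that 99% into the stretch of the path in which the bonds change, the electronic energy at B3LYP-D3(BJ)/def2-SVP in the gas phase stands at 14.1 kcal/mol below the complex of the two partners; N6-C7 is 1.62 Å long (bond order 0.85), N3-C1 is 1.49 Å long (0.98).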